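Student: When somebody quotes the barrier of this rearrangement, which number do they mean?

Tutor: Look at the drawn structure before any number. In `CO[C:1](=[CH2:5])[O:4][CH2:8]/[CH:7]=[CH:9]/c1ccco1` the carbon C1 carries a methoxy group, the terminal methylene C5 and the oxygen O4. O4 is bonded to the methylene C8, C8 to C7, and C7 to C9, which bears a furyl ring. Going to `CO[C:1]([CH2:5][C@@H:9](c1ccco1)[CH:7]=[CH2:8])=[O:4]`, C5-C9 forms and O4-C8 breaks. C1-O4 rises to a double bond and C8-C7 rises to a double bond, while C5-C1 drops to a single bond and C7-C9 drops to a single bond. The reacting atoms form a ring of six atoms at the transition state, in a chair shape.

From the structures alone, the forecaster reasoned that the methoxy group on C1 would make the new carbonyl an ester carbonyl. It expected this to ease the climb and to make the product side more stable. The forecaster argued that the furyl ring should work against this, since its conjugation with the C7-C9 double bond would be given up at a tetrahedral C9. It thought that radical-like character at C9 in the transition state might be steadied by the ring, which would offset part of that cost.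

Now the energies need a convention: what follows is electronic energy at ωB97M-V/def2-TZVP on geometries from B3LYP-D3(BJ)/def2-SVP in the gas phase wherever nothing else is named, with each barrier counted from the reactant at its lowest located minimum. For the saddle point the calculation finds a 25.8 kcal/mol barrier in electronic energy above the reactant at its lowest located minimum at ωB97M-V/def2-TZVP//B3LYP-D3(BJ)/def2-SVP in the gas phase. On the height of the climb, the blind forecast of 25.0 kcal/mol for the barrier in electronic energy above the reactant at its lowest located minimum at ωB97M-V/def2-TZVP//B3LYP-D3(BJ)/def2-SVP in the gas phase was 0.8 kcal/mol too low, which counts as a hit. The two sides of the reaction are separated by a -31.7 kcal/mol reaction energy in electronic energy between the separate, relaxed molecules of the two sides at ωB97M-V/def2-TZVP//B3LYP-D3(BJ)/def2-SVP in the gas phase. The blind forecast of -21.0 kcal/mol for the reaction energy in electronic energy between the separate, relaxed molecules of the two sides at ωB97M-V/def2-TZVP//B3LYP-D3(BJ)/def2-SVP in the gas phase was 10.7 kcal/mol too high.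

The same saddle point can be quoted in other kinds of energy. As a start, going from electronic energy to electronic energy with zero-point energy at B3LYP-D3(BJ)/def2-SVP in the gas phase lowers the barrier, counted from the reactant at its lowest located minimum, by 1.7 kcal/mol. The enthalpy of activation is the difference in enthalpy between the transition state and the reactant, that is, the electronic energy difference with zero-point and thermal contributions of both structures included. Computed that way, the step has a 24.0 kcal/mol barrier in enthalpy above the reactant at its lowest located minimum at ωB97M-V/def2-TZVP//B3LYP-D3(BJ)/def2-SVP in the gas phase. With low modes handled separately, going from electronic energy to free energy (low modes after Grimme, 1 atm) at B3LYP-D3(BJ)/def2-SVP in the gas phase lowers the barrier, counted from the reactant at its lowest located minimum, by 1.3 kcal/mol. In the harmonic treatment, quoted for a molar standard state, the optimised structures give a 24.8 kcal/mol barrier in free energy (harmonic, 1 M) above the reactant at its lowest located minimum at ωB97M-V/def2-TZVP//B3LYP-D3(BJ)/def2-SVP in the gas phase.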